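`CC(C)/[C:2](C)=[S+:7]/[O-:3].C[C:9]#[C:8]Br>>CC(C)[C@:2]1(C)[S:7][O:3][C:9](C)=[C:8]1Br`

`C/[C:2](c1c(F)c(F)c(F)c(F)c1F)=[S+:7]\[O-:3].C[C:9]#[C:8]Br>>C[C@@:2]1(c2c(F)c(F)c(F)c(F)c2F)[S:7][O:3][C:9](C)=[C:8]1Br`

The two reactions drawn here belong to one class: read from left to right, each is a 1,3-dipolar cycloaddition of a sulfine (a thiocarbonyl oxide) to an alkyne.

The two drawings differ at one position, the group on C2: an isopropyl group in the isopropyl member and a pentafluorophenyl ring in the pentafluorophenyl member. In each member the sulfine carbon C2 also bears a methyl group and is double-bonded to S7. S7 carries a formal positive charge and is singly bonded to O3, which carries a formal negative charge. The partner is the same alkyne in both reactions: C8 bears a bromine atom, C9 bears a methyl group, and a triple bond joins these two carbons. Two bonds form, in both members alike: C2-C8, which joins the sulfine carbon to the bromine-bearing alkyne carbon, and O3-C9, which joins the sulfine oxygen to the methyl-bearing alkyne carbon. No bond breaks in the drawing. C2-S7 drops to a single bond, and C8-C9 drops to a double bond. The changed group is attached directly to C2, an atom that gains a bond, and its own bonds stay as drawn. Each product is a neutral five-membered ring running through C2, S7, O3, C9 and C8, with the bromine atom still on C8 and the methyl group still on C9. C2 is now a ring carbon with four different neighbours: S7, C8, the methyl group and the changed group.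

The energies at both levels rest on the geometries optimised at B3LYP-D3(BJ)/def2-SVP; both members' barriers are counted from the separated molecules; electronic energy and the gas phase hold for every barrier here; gaps of 1.0 kcal/mol or less are left uncalled. The isopropyl member comes to a barrier of 24.2 kcal/mol at M06-2X/def2-TZVP, the pentafluorophenyl member to one of 23.4 kcal/mol: the two lie 0.8 kcal/mol apart, too close to call. At ωB97M-V/def2-TZVP, the isopropyl member has a barrier of 23.0 kcal/mol and the pentafluorophenyl member one of 21.8 kcal/mol: the pentafluorophenyl member has the lower one, by 1.2 kcal/mol. The barriers move by -1.2 kcal/mol for the isopropyl member and by -1.6 kcal/mol for the pentafluorophenyl member between M06-2X/def2-TZVP and ωB97M-V/def2-TZVP; the gap, the pentafluorophenyl member's barrier less the isopropyl member's, goes from -0.8 kcal/mol to -1.2 kcal/mol: a move of 0.4 kcal/mol. Taking the counted pairs of the class together, 566 pairs of 461 reactions, a barrier's move has a median size of 0.6 kcal/mol, a gap's move one of 0.2 kcal/mol, and eight of ten gaps move by no more than 0.5 kcal/mol; where the gap is called at M06-2X/def2-TZVP, in 259 pairs, the order holds at ωB97M-V/def2-TZVP in 251, turns in none and is too close to call in 8; this pair is one of those counted. Turning to a further pair of the class, the gap at M06-2X/def2-TZVP carries over to ωB97M-V/def2-TZVP as it is, within 0.5 kcal/mol in eight cases of ten; against a gap's 0.2 kcal/mol, a barrier's own median move is 0.6 kcal/mol: twice as much or more; what is counted is how the change of level carries through a pair, not the error of either level. This pair's own move of the gap, 0.4 kcal/mol, lies within the 0.5 kcal/mol of eight in ten; too close to call at M06-2X/def2-TZVP, the pair's order is called at ωB97M-V/def2-TZVP: the pentafluorophenyl member has the lower barrier.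

How often such an estimate holds was counted on some computed cases of the class; for further cases it may hold less often.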